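`Br[C:1]#[N+:6][O-:3].CC[C:7]#[C:9]C(=O)OC`

The bonds of this step change within a ring of five reacting atoms at the saddle point: C1, N6 and O3 from `[O-:3][N+:6]#[C:1]Br`, C7 and C9 from `CC[C:7]#[C:9]C(=O)OC`. In the first molecule, C1 carries the bromine and is triply bonded to N6, which bears a formal positive charge; O3, on the other side of N6, bears the negative one. In the second molecule, C7 and C9 are the two carbons of the triple bond, C7 holding the ethyl group and C9 the methyl ester group. The product `CC[c:7]1[c:1](Br)[n:6][o:3][c:9]1C(=O)OC` shows what has to happen. C1-C7 forms and O3-C9 forms, and these two new bonds close a five-membered heterocycle in which the bromine and the ethyl group stand on neighbouring carbons and the ester group stands on the carbon next to oxygen. The whole step is written `Br[C:1]#[N+:6][O-:3].CC[C:7]#[C:9]C(=O)OC>>CC[c:7]1[c:1](Br)[n:6][o:3][c:9]1C(=O)OC`.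

The structures say which atoms join. They are silent on the height of the barrier, and a barrier quoted in a discussion of this kind is always a barrier at a named level. Two questions are therefore open. How high is the barrier at the level that located the saddle point? And how does the number differ when the energies are taken again at the other levels, with the structures left untouched?

An energy needs a convention: barriers are counted from the separated molecules; unless something else is named they are given in electronic energy, in the gas phase, at B3LYP-D3(BJ)/def2-SVP. For the geometry's own level, the calculation gives a 7.5 kcal/mol barrier in electronic energy above the separated molecules at B3LYP-D3(BJ)/def2-SVP in the gas phase. The reaction energy belonging to it is a -89.3 kcal/mol reaction energy in electronic energy between the separate, relaxed molecules of the two sides at B3LYP-D3(BJ)/def2-SVP in the gas phase.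

The next level keeps the name of the density functional and changes the basis set. Here the single points yield a 9.5 kcal/mol barrier in electronic energy above the separated molecules at B3LYP-D3(BJ)/def2-TZVP//B3LYP-D3(BJ)/def2-SVP in the gas phase, beside a -83.6 kcal/mol reaction energy in electronic energy between the separate, relaxed molecules of the two sides at B3LYP-D3(BJ)/def2-TZVP//B3LYP-D3(BJ)/def2-SVP in the gas phase. As for the shift, going from B3LYP-D3(BJ)/def2-SVP to B3LYP-D3(BJ)/def2-TZVP//B3LYP-D3(BJ)/def2-SVP, in electronic energy in the gas phase, raises the barrier, counted from the separated molecules, by 2.0 kcal/mol.

The third level changes both parts of the name against the geometry's own. The computed values are a 9.9 kcal/mol barrier in electronic energy above the separated molecules at PBE0-D3(BJ)/def2-TZVP//B3LYP-D3(BJ)/def2-SVP in the gas phase and a -92.6 kcal/mol reaction energy in electronic energy between the separate, relaxed molecules of the two sides at PBE0-D3(BJ)/def2-TZVP//B3LYP-D3(BJ)/def2-SVP in the gas phase. For this pair of levels, going from B3LYP-D3(BJ)/def2-SVP to PBE0-D3(BJ)/def2-TZVP//B3LYP-D3(BJ)/def2-SVP, in electronic energy in the gas phase, raises the barrier, counted from the separated molecules, by 2.3 kcal/mol.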